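`C/[CH:6]=[CH:4]\[CH:1]=[CH2:7].COC(=O)[CH:2]=[CH2:3]`

One diene meets four substituted ethylenes in this series, and the structures as drawn already locate what varies. In the diene `[CH2:7]=[CH:1]/[CH:4]=[CH:6]\C`, C6 carries a methyl group and C7 is an unsubstituted methylene end. In the partner, C3 is also a methylene end, and C2 carries the group that changes from member to member. The reaction, drawn for the methoxycarbonyl member, is `C/[CH:6]=[CH:4]\[CH:1]=[CH2:7].COC(=O)[CH:2]=[CH2:3]>>COC(=O)[C@H:2]1[CH2:7][CH:1]=[CH:4][C@H:6](C)[CH2:3]1`. Two bonds form, C7-C2 and C6-C3. C1-C4 rises to a double bond, while C7-C1, C4-C6 and C2-C3 each drop to a single bond. In every member the reacting atoms form a ring of six atoms at the transition state.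

The varied group therefore sits directly on a reacting carbon. In the methoxycarbonyl member `[CH2:3]=[CH:2]C(=O)OC`, the dimethylcarbamoyl member `[CH2:3]=[CH:2]C(=O)N(C)C` and the formyl member `[CH2:3]=[CH:2]C=O`, C2 is bonded to a carbonyl carbon. That carbon bears a methoxy oxygen in the first, a nitrogen with two methyl groups in the second and a hydrogen in the third. These three form one group as drawn. The nitro member `[CH2:3]=[CH:2][N+](=O)[O-]` stands apart: its C2 is bonded directly to a nitrogen with a formal positive charge, and that nitrogen carries two oxygens.

From these structures the forecaster reasoned that the shared diene would cancel out, so the ordering would come from the substituent on C2 alone. It reasoned that the barrier would depend on how strongly that substituent pulled electron density out of the carbon-carbon double bond. The forecaster judged the nitro group the strongest acceptor of the set, and it expected the lowest barrier for the nitro member. Among the carbonyl groups the forecaster reasoned that the aldehyde would withdraw most strongly from C2. The ester should give some density back from its alkoxy oxygen and be a weaker acceptor. The dimethylamide should donate most strongly from nitrogen and blunt the carbonyl further. The formyl member should then come second, the methoxycarbonyl member third and the dimethylcarbamoyl member highest.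

Energies enter the discussion at this point, and the level is ωB97M-V/def2-TZVP//B3LYP-D3(BJ)/def2-SVP in the gas phase and the energies are given in electronic energy, unless something else is named; a barrier is counted from the separated molecules. Each member's transition state is the endo one; the exo paths are not compared here. Now the barriers. The blind forecast that the barriers would rise in the order the nitro member, the formyl member, the methoxycarbonyl member and the dimethylcarbamoyl member holds as far as the calculation tells them apart: in rising order of the barrier in electronic energy above the separated molecules at ωB97M-V/def2-TZVP//B3LYP-D3(BJ)/def2-SVP in the gas phase: the nitro member, 20.4 kcal/mol; the formyl member, 21.6 kcal/mol, and the methoxycarbonyl member, 22.1 kcal/mol, and the dimethylcarbamoyl member, 22.3 kcal/mol, about the same. The series as a whole covers a range of 1.9 kcal/mol between the lowest and the highest value of the barrier in electronic energy above the separated molecules at ωB97M-V/def2-TZVP//B3LYP-D3(BJ)/def2-SVP in the gas phase in the series.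

Does the reaction energy vary from member to member? In rising order of the reaction energy in electronic energy between the separate, relaxed molecules of the two sides at ωB97M-V/def2-TZVP//B3LYP-D3(BJ)/def2-SVP in the gas phase: the nitro member, -50.5 kcal/mol; the dimethylcarbamoyl member, -47.1 kcal/mol, and the methoxycarbonyl member, -46.2 kcal/mol, about the same; the formyl member, -45.0 kcal/mol.

The discussion now moves to the transition states themselves. For these structures, charges are IAO charges and bond orders are Wiberg bond orders in the IAO basis, at B3LYP-D3(BJ)/def2-SVP. The transition state is early in all four members. How long is the forming C7-C2 contact in each case? In rising order of the length of C7-C2 at the transition state: the nitro member, 2.43 Å, and the methoxycarbonyl member, 2.44 Å, and the dimethylcarbamoyl member, 2.45 Å, about the same; the formyl member, 2.55 Å. The optimised structures have C6-C3 measuring 2.10 Å at the transition state of the methoxycarbonyl member and C6-C3 measuring 2.09 Å at the transition state of the dimethylcarbamoyl member. The remaining two structures have C6-C3 measuring 2.06 Å at the transition state of the formyl member and C6-C3 measuring 2.12 Å at the transition state of the nitro member. Set side by side within one member, C6-C3 is further along than C7-C2 at the transition state of the formyl member, and at the transition state of the nitro member, C7-C2 is less advanced than C6-C3.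

C2, the carbon that bears the varied group, is the atom to look at next. In rising order of the charge on C2 at the transition state: the dimethylcarbamoyl member, -0.20 e, and the formyl member, -0.20 e, and the methoxycarbonyl member, -0.20 e, about the same; the nitro member, -0.12 e.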